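Look first at what is drawn. Here is the methylthio reaction: `CS/[CH:5]=[CH:2]/[CH:4]=[CH2:6].FC(F)[CH:9]=[O:1]>>CS[C@@H:5]1[CH:2]=[CH:4][CH2:6][O:1][C@@H:9]1C(F)F`. The diene `[CH2:6]=[CH:4]/[CH:2]=[CH:5]/SC` carries a methylthio group on C5, and the aldehyde `[O:1]=[CH:9]C(F)F` carries a difluoromethyl group on its carbonyl carbon C9. What happens to these atoms? C5-C9 forms, C6-O1 forms in the same step, and a ring of six atoms closes. Now set the second reaction beside it: `[CH2:5]=[CH:2][CH:4]=[CH2:6].FC(F)[CH:9]=[O:1]>>FC(F)[C@@H:9]1[CH2:5][CH:2]=[CH:4][CH2:6][O:1]1`. You see the same aldehyde, and a hydrogen stands on C5 where the methylthio group stood. The one change sits on an atom that gains a bond.

What would you expect from these structures alone? The forecaster reasoned that the two fluorines would make the aldehyde a strong electron acceptor. It expected a sulfur lone pair to push electron density into the diene. That push should raise the diene's highest filled orbital and should narrow the gap to the aldehyde's empty orbital. The forecaster mistakenly thought that sulfur should also help spread positive charge as C5-C9 starts to form, but forming that bond puts the charge on C2 and C6 and takes sulfur out of conjugation with them. The forecaster judged that this supposed help would outweigh the price of bonding at a substituted carbon. The forecaster concluded that the methylthio member would have the lower barrier, and it guessed a definite size for the gap.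

Unless something else is named, an energy here is an electronic energy at ωB97M-V/def2-TZVP on geometries from B3LYP-D3(BJ)/def2-SVP in the gas phase and a barrier is counted from the separated molecules. The blind forecast that the methylthio member would have the lower barrier does not hold: the barrier in electronic energy above the separated molecules at ωB97M-V/def2-TZVP//B3LYP-D3(BJ)/def2-SVP in the gas phase for the methylthio member, 21.9 kcal/mol, is higher than that for the hydrogen member, 19.5 kcal/mol. On the size of the gap, the blind forecast of 3.0 kcal/mol for the gap by which the methylthio member would lie below the other, both barriers taken in electronic energy above the separated molecules at ωB97M-V/def2-TZVP//B3LYP-D3(BJ)/def2-SVP in the gas phase, came out 5.4 kcal/mol too large.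

What, then, does the group on C5 do to the barrier? The barrier in electronic energy above the separated molecules at ωB97M-V/def2-TZVP//B3LYP-D3(BJ)/def2-SVP in the gas phase of the methylthio member lies 2.4 kcal/mol above that of the hydrogen member.

Now go to the two transition states. Each is endo, and in each the reacting atoms form a ring of six atoms. By bond order is meant the Wiberg bond order in the IAO basis, at B3LYP-D3(BJ)/def2-SVP. The group sits on C5. Start with C5-C9 and ask how far it has come. The two members are about the same in the mean share of their change in bond order that the two forming bonds have made and the share of its change in bond order that C5-C9 has made, all at the transition state.

What about C6-O1, at the other end of the diene? The share of its change in bond order that C6-O1 has made at the transition state of the hydrogen member, 32%, is smaller than that at the transition state of the methylthio member, 40%. And how evenly do the two forming bonds change? The synchronicity at the transition state of the methylthio member, 0.94, is larger than that at the transition state of the hydrogen member, 0.82.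

Where does the step end, once the ring has closed? The reaction energy in electronic energy between the separate, relaxed molecules of the two sides at ωB97M-V/def2-TZVP//B3LYP-D3(BJ)/def2-SVP in the gas phase for the hydrogen member, -33.9 kcal/mol, and that for the methylthio member, -33.1 kcal/mol, are about the same. One comparison remains: the barrier in electronic energy above the separated molecules at B3LYP-D3(BJ)/def2-SVP in the gas phase for the hydrogen member, 13.8 kcal/mol, and that for the methylthio member, 14.2 kcal/mol, are about the same.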